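The forecaster could see the structures and the bonds that change, and it had no number from the calculation. The step as drawn is `Clc1ccccc1[N:4]1[C:5](c2ccccc2)=[CH:3][C:9](=[O:1])[C:8]1=[O:6]>>Clc1ccccc1/[N:4]=[C:5](\c1ccccc1)[CH:3]=[C:9]=[O:1].[C-:8]#[O+:6]`. As drawn, from left to right, this step is a loss of carbon monoxide from a pyrrole-2,3-dione to an imidoylketene.

The reactant holds a five-membered ring with two adjacent carbonyl groups. C8 bears O6 and C9 bears O1, while C5 carries a phenyl group and N4 a chlorophenyl group. N4-C8 and C8-C9 both break, so C8 leaves with O6 as carbon monoxide. In the open-chain product, N4-C5 rises to a double bond, C9-C3 rises to a double bond, and C3-C5 drops to a single bond, while in the carbon monoxide C8-O6 rises to a triple bond.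

The forecaster reasoned that C8-C9 should be weak because it joins two carbonyl carbons. It expected this bond to be the most advanced coordinate at the transition state. The forecaster argued that lone-pair donation from N4 into the C8 carbonyl would make N4-C8 an amide-type bond that resists stretching. It judged that moderate heating should be enough to pass the barrier. The forecaster concluded that the transition state would be central, with one bond well broken and the other barely started and the conjugated product not yet formed.

The saddle point of the step has a single imaginary frequency of 206i cm-1, and along the path the bonds change in one stage. The intact ring starts with an N4-C8 distance of 1.41 Å at the reactant end of the path. The optimised saddle point has an N4-C8 distance of 2.13 Å at the transition state. The forecast of 1.72 Å for N4-C8 was 0.41 Å too short. The carbon-carbon bond of the ring starts with a C8-C9 distance of 1.56 Å at the reactant end of the path, and the saddle point has a C8-C9 distance of 2.20 Å at the transition state. On that bond, the forecast of 2.05 Å for C8-C9 was 0.15 Å too short, which counts as a hit. The imaginary mode shares out the motion: N4-C8 makes up 34% of the stretching of the two breaking bonds in the imaginary mode, and C8-C9 makes up 66% of the stretching of the two breaking bonds in the imaginary mode.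

The next question is how far the bonds have come, and here bond orders are Wiberg bond orders in the IAO basis and charges are IAO charges, at B3LYP-D3(BJ)/def2-SVP. The bond order of N4-C8 at the transition state, 0.28, and that of C8-C9, 0.28, are about the same. Within the remaining chain of atoms, the saddle point has a bond order of 1.59 for N4-C5 at the transition state, a bond order of 1.48 for C9-C3 and a bond order of 1.18 for C3-C5. The two carbonyl units show a bond order of 2.35 for C8-O6 and a bond order of 1.98 for O1-C9. The charge on the departing carbon runs from a charge of 0.38 e on C8 at the reactant end of the path to a charge of 0.20 e on C8 at the transition state. Its ring neighbour goes from a charge of 0.30 e on C9 at the reactant end of the path to a charge of 0.44 e on C9 at the transition state. N4-C8 stands at 75% of its change in bond order, and C8-C9 stands at 68% of its change in bond order. By this measure, the guess that C8-C9 would be the most advanced, with the other bond barely started, does not hold. The two breaking bonds have made 72% of their change in bond order on average. The blind forecast that the transition state would be central does not hold: the saddle point is late.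

The energies come next, and unless something else is named, an energy here is a free energy (low modes after Grimme, 1 M) at ωB97M-V/def2-TZVP on geometries from B3LYP-D3(BJ)/def2-SVP in the gas phase, and a barrier is counted from the minimum at the reactant end of the path. The step as a whole carries a reaction energy in free energy (low modes after Grimme, 1 M) between the minima at the two ends of the path at ωB97M-V/def2-TZVP//B3LYP-D3(BJ)/def2-SVP in the gas phase that comes to 17.6 kcal/mol. Keeping the structures of the saddle point and of the minima on both sides as B3LYP-D3(BJ)/def2-SVP gave them, the barrier in free energy (low modes after Grimme, 1 M) above the minimum at the reactant end of the path in the gas phase is 36.3 kcal/mol at B3LYP-D3(BJ)/def2-SVP, 36.7 kcal/mol at M06-2X/6-31G(d), 34.7 kcal/mol at M06-2X/def2-TZVP, 42.8 kcal/mol at ωB97X-D/def2-SVP and 35.1 kcal/mol at ωB97M-V/def2-TZVP. The blind forecast of 32.0 kcal/mol for the barrier in free energy (low modes after Grimme, 1 M) above the minimum at the reactant end of the path at ωB97M-V/def2-TZVP//B3LYP-D3(BJ)/def2-SVP in the gas phase was 3.1 kcal/mol too low.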